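Question: for the hydrogen shift `c1ccc([C@@H:7]2[CH:1]=[CH:6][CH:5]=[CH:3]2)cc1>>c1ccc([C:7]2=[CH:1][CH:6]=[CH:5][CH2:3]2)cc1`, how high is the barrier, and which numbers may carry that name?

Start from the structures as drawn. In the reactant `[CH:6]1=[CH:1][CH:7](c2ccccc2)[CH:3]=[CH:5]1` the ring atom C7 is the only saturated carbon of a five-membered ring. It bears the phenyl group and the hydrogen H7, and its two ring neighbours are C1 and C3. Both are ends of the ring's two double bonds. In the step H7-C7 breaks and H7-C3 forms. C7-C1 rises to a double bond and C1-C6 drops to a single bond. C6-C5 rises to a double bond and C5-C3 drops to a single bond. In the product `[CH:6]1=[CH:5][CH2:3][C:7](c2ccccc2)=[CH:1]1` the phenyl group stands on an unsaturated ring carbon, and C3 is the saturated one.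

The forecaster reasoned that the ring holds the two ends of the migration close, so that the climb should need little distortion beyond stretching the bond to hydrogen. It expected the phenyl group to delocalise the partial radical or cationic character on C7 at the saddle point, which should place the barrier below that of the ring without phenyl. For the reaction energy, the forecaster argued that the product should be stabilised by conjugation of the phenyl group with the diene, and that this help would be real but limited.

An energy needs its convention: unless something else is named, an energy here is an electronic energy at ωB97M-V/def2-TZVP on geometries from B3LYP-D3(BJ)/def2-SVP in the gas phase, and a barrier is counted from the reactant at its lowest located minimum. For the climb the calculation gives a barrier of 24.0 kcal/mol in electronic energy above the reactant at its lowest located minimum at ωB97M-V/def2-TZVP//B3LYP-D3(BJ)/def2-SVP in the gas phase. On this quantity, the blind forecast of 22.0 kcal/mol for the barrier in electronic energy above the reactant at its lowest located minimum at ωB97M-V/def2-TZVP//B3LYP-D3(BJ)/def2-SVP in the gas phase came out 2.0 kcal/mol too low, which counts as a hit.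

Now the kind of energy. According to the calculation, going from electronic energy to electronic energy with zero-point energy lowers the barrier by 2.2 kcal/mol. For the enthalpy the calculation says that going from electronic energy to enthalpy lowers the barrier by 2.4 kcal/mol. With the harmonic free energy the calculation gives a barrier of 22.1 kcal/mol in free energy (harmonic, 1 atm) above the reactant at its lowest located minimum at ωB97M-V/def2-TZVP//B3LYP-D3(BJ)/def2-SVP in the gas phase. With the other treatment of the low modes it gives a barrier of 22.0 kcal/mol in free energy (low modes after Grimme, 1 atm) above the reactant at its lowest located minimum at ωB97M-V/def2-TZVP//B3LYP-D3(BJ)/def2-SVP in the gas phase. The standard state of a free energy for dissolved species fixes every species at one agreed concentration, where a gas is referred to one agreed pressure. In that state the calculation gives a barrier of 22.1 kcal/mol in free energy (harmonic, 1 M) above the reactant at its lowest located minimum at ωB97M-V/def2-TZVP//B3LYP-D3(BJ)/def2-SVP in the gas phase.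

Next, the starting point of the count. Counted from the end of the path itself, the calculation gives a barrier of 24.0 kcal/mol in electronic energy above the minimum at the reactant end of the path at ωB97M-V/def2-TZVP//B3LYP-D3(BJ)/def2-SVP in the gas phase.

Finally the two sides of the equation, for which the calculation gives a reaction energy of -5.0 kcal/mol in electronic energy between the separate, relaxed molecules of the two sides at ωB97M-V/def2-TZVP//B3LYP-D3(BJ)/def2-SVP in the gas phase. On this quantity, the blind forecast of -3.5 kcal/mol for the reaction energy in electronic energy between the separate, relaxed molecules of the two sides at ωB97M-V/def2-TZVP//B3LYP-D3(BJ)/def2-SVP in the gas phase came out 1.5 kcal/mol too high, which counts as a hit.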